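Look at which groups sit on and next to the reacting atoms in this drawing: `COC(=O)CC[C:3](C)=[O+:5][BH-:1](C)C>>COC(=O)CC[C@@H:3](C)[O:5][B:1](C)C`. As drawn, from left to right, this step is a hydride shift from boron to carbon in the Lewis adduct of a borane and a carbonyl compound.

What does C3 carry on the left? It carries a methyl group and a chain of two methylene carbons that ends in a methyl ester, and it is double-bonded to O5. C3 is the carbonyl carbon of a ketone. The ester group at the end of the chain carries no label, and none of its bonds changes. You will find no ring in either drawing.

Now go to O5. It bears a formal positive charge and is bonded to B1, which bears a formal negative charge. What else sits on boron? Two methyl groups and H1, which gives B1 four bonds and makes H1 the one hydrogen on that atom.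

Which bonds change? You can read them from the labels. One bond breaks, B1-H1, and one forms, H1-C3, as H1 passes from boron to carbon. C3-O5 drops to a single bond. B1-O5 is drawn as a single bond on both sides of the arrow. The methyl group on C3, the chain and the two methyl groups on boron stay where they are drawn.

What is new in the product? C3 now bears the former H1 and has four different substituents, and the drawing gives that stereocentre one configuration. O5 is a neutral oxygen that links C3 to boron, and B1 is a neutral boron with three bonds.

Both barriers are electronic energies in the gas phase, counted from the reactant at its lowest located minimum, on geometries from B3LYP-D3(BJ)/def2-SVP. Between B3LYP/def2-SVP and B3LYP-D3(BJ)/def2-SVP this step's barrier moves by -2.3 kcal/mol: from 17.2 kcal/mol to 14.9 kcal/mol. Its class, 120 steps computed alike, has a median of -1.0 kcal/mol for that change, with eight of ten from -1.9 kcal/mol to -0.5 kcal/mol: this step lies under the lower end of that span. What to allow for on a next step of this class computed alike: 0.9 kcal/mol around the barrier at B3LYP/def2-SVP with the class's median added, as in eight of ten or more of these steps. On this step itself 17.2 kcal/mol with the median added gives 16.2 kcal/mol, 1.3 kcal/mol from the 14.9 kcal/mol at B3LYP-D3(BJ)/def2-SVP: outside that allowance; with nothing added the two barriers lie 2.3 kcal/mol apart; this step is itself among the 120 steps counted.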